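Question: how does the barrier of the ring closure `C[C:1]#[N+:2][CH2-:5].c1ccc([C:8]#[CH:6])nc1>>C[C:1]1=[N:2][CH2:5][CH:6]=[C:8]1c1ccccn1` respond when the 2-pyridyl group on C8 is exchanged for an ethyl group?

As drawn, `[CH2-:5][N+:2]#[C:1]C` carries a methyl group on C1 and a methylene end at C5, with a formal positive charge on N2 and a formal negative charge on C5. The alkyne partner is `[CH:6]#[C:8]c1ccccn1` in the 2-pyridyl member and `[CH:6]#[C:8]CC` in the ethyl member. The varied group sits on C8, an atom that gains a bond, and C6 carries a hydrogen. C1-C8 and C5-C6 are the two bonds that form.

The forecaster pictured C5 pushing electron density into the empty orbital of the alkyne. It reasoned that the barrier should depend on how well the group on C8 brings that orbital down and takes up the density arriving at C8. The forecaster expected the 2-pyridyl ring to do both jobs through its conjugation with the triple bond. The forecaster expected the ethyl group to raise that orbital slightly and to offer no such conjugation. The forecaster concluded that the 2-pyridyl member would have the lower barrier, and it guessed a definite figure for the gap.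

Here the level is ωB97M-V/def2-TZVP//B3LYP-D3(BJ)/def2-SVP in the gas phase, energies are told in electronic energy and a barrier is measured from the separated molecules, save where something else is named. The blind forecast that the 2-pyridyl member would have the lower barrier holds: the barrier in electronic energy above the separated molecules at ωB97M-V/def2-TZVP//B3LYP-D3(BJ)/def2-SVP in the gas phase for the ethyl member, 8.8 kcal/mol, is higher than that for the 2-pyridyl member, 4.8 kcal/mol. As a single figure, the barrier in electronic energy above the separated molecules at ωB97M-V/def2-TZVP//B3LYP-D3(BJ)/def2-SVP in the gas phase of the 2-pyridyl member lies 4.0 kcal/mol below that of the ethyl member. On the size of that difference, the blind forecast of 5.0 kcal/mol for the gap by which the 2-pyridyl member would lie below the other, both barriers taken in electronic energy above the separated molecules at ωB97M-V/def2-TZVP//B3LYP-D3(BJ)/def2-SVP in the gas phase, came out 1.0 kcal/mol too large, which counts as a hit. Where the step ends, the reaction energy in electronic energy between the separate, relaxed molecules of the two sides at ωB97M-V/def2-TZVP//B3LYP-D3(BJ)/def2-SVP in the gas phase for the ethyl member, -96.4 kcal/mol, is higher than that for the 2-pyridyl member, -99.1 kcal/mol.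

Now the transition states. The bond orders are of Wiberg's kind, in the IAO basis and the charges are IAO charges, at B3LYP-D3(BJ)/def2-SVP. The transition state is early in both members. The bonds come next: C1-C8 sits at the changed atom, and C5-C6 at the other end of the alkyne. The two members are about the same in the share of its change in bond order that C1-C8 has made, the share of its change in bond order that C5-C6 has made and the charge on C8, all at the transition state. Within the ethyl member, C5-C6 and C1-C8 are about equally far along at the transition state of the ethyl member.

The charges on the reacting carbons remain. At the methylene end, the charge on C5 at the transition state of the 2-pyridyl member, -0.28 e, is more negative than that at the transition state of the ethyl member, -0.25 e. At C6, the atom that meets C5, the charge on C6 at the transition state of the ethyl member, -0.28 e, is more negative than that at the transition state of the 2-pyridyl member, -0.23 e. At C1, the atom that meets C8, the charge on C1 at the transition state of the 2-pyridyl member, 0.08 e, is more positive than that at the transition state of the ethyl member, 0.03 e.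

Does the charge on C1 go along with the barrier in this pair?

In this pair the lower barrier in electronic energy above the separated molecules at ωB97M-V/def2-TZVP//B3LYP-D3(BJ)/def2-SVP in the gas phase goes with the more positive charge on C1 at the transition state.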